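`C[CH2:5][CH:8](N)[NH:7][CH:4](C)[CH2:2]C`

What happens to this molecule when it splits into three, and how high is the barrier?

Let us begin with the groups on the atoms that react. C8 carries an amino group and is bonded to N7. Its neighbour C5 carries a methyl group and the hydrogen H5. N7 links C8 to C4, and C4 carries a methyl group and an ethyl group, whose methylene end is C2.

The whole reaction, with the reacting atoms labelled, is `C[CH2:5][CH:8](N)[NH:7][CH:4](C)[CH2:2]C>>C/[CH:5]=[CH:8]/N.[H]/[N:7]=[CH:4]/C.C[CH3:2]`. C2-H5 forms. C5-H5 breaks, C8-N7 breaks and C4-C2 breaks. C8-C5 rises to a double bond, and C4-N7 rises to a double bond. At the transition state the reacting atoms form a ring of six atoms.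

Before any numbers, consider what a forecaster made of these structures. The forecaster reasoned that the new double bond between C5 and C8 should drive the loosening of C5-H5. It reasoned that C2-H5 could form only as C4-C2 gave way, so C5-H5 should change before C2-H5. The forecaster expected the path to run in two stages through a single saddle point, with the hydrogen arriving at C2 in the later stage. It judged that the transition state should be central. The forecaster reasoned that a breaking carbon-carbon bond and a hydrogen passing from carbon to carbon should make the climb hard, with only some help from the nitrogen lone pairs.

Now to the calculation. Energies are given in electronic energy at B3LYP-D3(BJ)/def2-SVP in the gas phase, unless something else is named, and a barrier is counted from the minimum at the reactant end of the path. For the bonds, by bond order is meant the Wiberg bond order in the IAO basis, by charge the IAO charge.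

Start with the atoms H5, C5 and C2, and with C8-N7 and C4-C2. 2% into the stretch of the path in which the bonds change, the electronic energy at B3LYP-D3(BJ)/def2-SVP in the gas phase stands at 32.0 kcal/mol above the minimum at the reactant end of the path; C2-H5 is 1.98 Å long (bond order 0.02), C5-H5 is 1.07 Å long (0.92), C8-N7 is 1.56 Å long (0.94), C4-C2 is 1.86 Å long (0.88).

Where does the transition state lie? The transition state comes at 64% of the stretch of the path in which the bonds change. The blind forecast that the transition state would be central holds: judged by how far the bond changes have come, the transition state is central.

The climb to that saddle point comes out as an 85.2 kcal/mol barrier in electronic energy above the minimum at the reactant end of the path at B3LYP-D3(BJ)/def2-SVP in the gas phase. Beside it stands a 95.1 kcal/mol barrier in electronic energy above the minimum at the reactant end of the path at ωB97M-V/def2-TZVP//B3LYP-D3(BJ)/def2-SVP in the gas phase. The blind forecast of 58.0 kcal/mol for the barrier in electronic energy above the minimum at the reactant end of the path at B3LYP-D3(BJ)/def2-SVP in the gas phase was 27.2 kcal/mol too low.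

Do the bonds change together or one after the other? The blind forecast that the path would run in two stages does not hold: along the path the bonds change in one stage.

Now the two bonds of H5. The forecast that C5-H5 would change before C2-H5 along the path does not hold: along the path C5-H5 and C2-H5 change together. C5-H5 is half changed at 67% of the stretch of the path in which the bonds change, and C2-H5 is half changed at 68% of that stretch. C5-H5 and C2-H5 are about equally far along at the transition state.

For the two bonds between heavy atoms, C8-N7 is half changed at 56% of the stretch of the path in which the bonds change, and C4-C2 is half changed at 53% of that stretch.

Next, look again at C2-H5, C5-H5, C8-N7 and C4-C2. 74% into the stretch of the path in which the bonds change, the electronic energy at B3LYP-D3(BJ)/def2-SVP in the gas phase stands at 74.2 kcal/mol above the minimum at the reactant end of the path; C2-H5 is 1.21 Å long (bond order 0.74), C5-H5 is 1.64 Å long (0.19), C8-N7 is 2.12 Å long (0.21), C4-C2 is 2.44 Å long (0.09).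

The point at 74% of that stretch is not the path's end: its energy stands 54.9 kcal/mol above the minimum at the product end of the path. The calculation gives a 19.3 kcal/mol reaction energy in electronic energy between the minima at the two ends of the path at B3LYP-D3(BJ)/def2-SVP in the gas phase.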